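Notes to self on this step: `CS/[CH:1]=[CH:4]/[CH:3]=[CH2:2].CCOC(=O)C[CH:7]=[O:8]>>CCOC(=O)C[C@@H:7]1[C@H:1](SC)[CH:4]=[CH:3][CH2:2][O:8]1`.

The forecaster thought of the aldehyde carbonyl as the two-atom component and of the sulfur-bearing diene as the four-atom component. The step drawn here, read from left to right, is a hetero-Diels-Alder reaction of a diene with a heterodienophile. Partner A is `[CH2:2]=[CH:3]/[CH:4]=[CH:1]/SC`, which bears C1, C2, C3 and C4, and partner B is `CCOC(=O)C[CH:7]=[O:8]`, which bears C7 and O8.

Reading the drawing: C1 carries the methylthio group, C2 is the bare methylene end of the diene, and C7 is the aldehyde carbon with O8 on it. A methylene links C7 to the ester group. C1-C7 and C2-O8 form. C4-C3 rises to a double bond, while C1-C4, C3-C2 and C7-O8 each drop to a single bond. The product ring has six atoms: O8, C2, C3, C4, C1 and C7.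

The forecaster reasoned that sulfur on C1 would feed a lone pair into the diene. It argued that C1 would then pair with the carbonyl carbon C7, mistaking C1 for the nucleophilic end, which in this diene is C2. It wrongly supposed that positive character on the diene would rest next to sulfur, whereas bonding at C1 would leave it on C4 and C2. The forecaster judged that the ester group would pull electron density away and sharpen the electrophilic role of C7. The forecaster concluded that C1-C7 would run clearly ahead of C2-O8 at the transition state. Having put the positive character next to sulfur, it pictured charge separation between C1 and O8 while the carbon-carbon bond formed. It expected C2-O8 to be noticeably longer than C1-C7 there. The forecaster reasoned that the thioether and the ester would narrow the energy gap between the two molecules and bring the barrier down. The forecaster judged the transition state central overall, with one bond advanced and the other still long.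

Now the calculation. Along the path the bonds change in one stage, and along the path C1-C7 and C2-O8 change together. The saddle point has a single imaginary frequency of 552i cm-1. C1-C7 makes up 50% of the stretching of the two forming bonds in the imaginary mode, and C2-O8 makes up 50% of the stretching of the two forming bonds in the imaginary mode.

What about the distances? The new carbon-carbon contact in the optimised structure is a C1-C7 distance of 2.09 Å at the transition state. The forecast of 2.05 Å for C1-C7 came out 0.04 Å too short, which counts as a hit. On the oxygen side of the ring, the structure has a C2-O8 distance of 1.94 Å. The forecast of 2.45 Å for C2-O8 came out 0.51 Å too long. For scale, the path ends with a C1-C7 distance of 1.55 Å at the product end of the path and a C2-O8 distance of 1.41 Å.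

How far have the bonds come? Here by bond order is meant the Wiberg bond order in the IAO basis, by charge the IAO charge, at B3LYP-D3(BJ)/def2-SVP. The bond order of C1-C7 at the transition state, 0.44, and that of C2-O8, 0.43, are about the same. C1-C7 has made 46% of its change in bond order at the transition state, and C2-O8 has made 44% of its change in bond order. The guess that C1-C7 would run clearly ahead of C2-O8 does not hold. Inside the diene one finds C4-C3 with a bond order of 1.47, C1-C4 with a bond order of 1.35 and C3-C2 with a bond order of 1.40. The carbonyl shows C7-O8 with a bond order of 1.41. The two forming bonds have made 45% of their change in bond order on average. The blind forecast that the transition state would be central holds: the transition state is central.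

Where does the charge go? Partner A has given up 0.18 e of charge at the transition state, and partner B has taken up 0.18 e of charge at the transition state. At the diene terminus the calculation pairs a charge of -0.31 e on C2 at the reactant end of the path with a charge of -0.12 e on C2 at the transition state. At the carbonyl carbon the matching pair is a charge of 0.28 e on C7 at the reactant end of the path and a charge of 0.16 e on C7 at the transition state.

Next the frontier orbitals: the gap from the HOMO of partner A to the LUMO of partner B at B3LYP-D3(BJ)/def2-SVP, 4.6 eV, is smaller than the gap from the HOMO of partner B to the LUMO of partner A at B3LYP-D3(BJ)/def2-SVP, 6.2 eV.

Energies now. Unless something else is named, an energy here is an electronic energy at ωB97M-V/def2-TZVP on geometries from B3LYP-D3(BJ)/def2-SVP in the gas phase and a barrier is counted from the separated molecules. The electronic distortion energy of partner A at B3LYP-D3(BJ)/def2-SVP in the gas phase, 28.1 kcal/mol, is larger than that of partner B, 14.7 kcal/mol. Beside these stands an electronic interaction energy of -26.6 kcal/mol between the two distorted partners at the transition state at B3LYP-D3(BJ)/def2-SVP in the gas phase. Over the whole step the calculation has a -29.4 kcal/mol reaction energy at ωB97M-V/def2-TZVP//B3LYP-D3(BJ)/def2-SVP in the gas phase, in electronic energy, between the separate, relaxed molecules of the two sides.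

Last, the barrier. The geometry calculation itself yields a 16.3 kcal/mol barrier at B3LYP-D3(BJ)/def2-SVP in the gas phase, in electronic energy, above the separated molecules. The energies on those geometries then come to a 23.3 kcal/mol barrier at ωB97M-V/def2-TZVP//B3LYP-D3(BJ)/def2-SVP in the gas phase, in electronic energy, above the separated molecules. The blind forecast of 19.0 kcal/mol for the barrier in electronic energy above the separated molecules at ωB97M-V/def2-TZVP//B3LYP-D3(BJ)/def2-SVP in the gas phase came out 4.3 kcal/mol too low.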